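I look at the structures first: `CC(=O)O[C:8]([CH:4]=[CH2:5])=[CH2:2].C[C:9](C(=O)C(F)(F)F)=[CH2:3]>>CC(=O)O[C:8]1=[CH:4][CH2:5][C@:9](C)(C(=O)C(F)(F)F)[CH2:3][CH2:2]1`. An ester oxygen sits on C8, and C8 also carries C4 and C2. C2 and C5 are the methylene ends of that molecule. On the other molecule, C9 carries a methyl group and a trifluoroacetyl group. C3 is a plain methylene end.

I mark the changes next. C5-C9 forms, and C2-C3 forms. C4-C8 rises to a double bond. C5-C4, C8-C2 and C9-C3 each drop to a single bond. The product has a ring of six atoms, and C9 ends up quaternary. The path I am following runs through the exo transition state, with the trifluoroacetyl carbonyl group s-cis to the reacting C9-C3 double bond.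

The step drawn here, read from left to right, is a Diels-Alder reaction.

What would someone reason from the drawing alone? The forecaster reasoned that the ester oxygen on C8 pushed electron density into the diene. It expected the trifluoroacetyl group to make C3 strongly electrophilic. The forecaster judged that this pairing of ends would be polarity-matched. The forecaster reasoned that this activation and the quaternary centre forming at C9 would both bear on the barrier. The forecaster expected energy to be released, with two pi bonds turning into two sigma bonds and a ring forming. It thought the quaternary centre and lost conjugation of the ester with the diene would trim that gain, but it was mistaken to count the ester's conjugation as lost, since the ester oxygen is still conjugated with a double bond, C4-C8, in the product.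

Now I need a number. First, the convention: energies are given in electronic energy at ωB97M-V/def2-TZVP//B3LYP-D3(BJ)/def2-SVP in the gas phase and a barrier is counted from the separated molecules, unless something else is named. The calculation arrives at a barrier that comes to 14.4 kcal/mol above the separated molecules, in electronic energy at ωB97M-V/def2-TZVP//B3LYP-D3(BJ)/def2-SVP in the gas phase. The blind forecast of 15.0 kcal/mol for the barrier in electronic energy above the separated molecules at ωB97M-V/def2-TZVP//B3LYP-D3(BJ)/def2-SVP in the gas phase came out 0.6 kcal/mol too high, which counts as a hit.

I go through the kinds of energy one at a time. Zero-point energy gives a barrier that comes to 16.0 kcal/mol above the separated molecules, in electronic energy with zero-point energy at ωB97M-V/def2-TZVP//B3LYP-D3(BJ)/def2-SVP in the gas phase. Enthalpy gives a barrier that comes to 15.3 kcal/mol above the separated molecules, in enthalpy at ωB97M-V/def2-TZVP//B3LYP-D3(BJ)/def2-SVP in the gas phase.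

I define the next term before I use it. The free energy of activation is the difference in free energy between the transition state and the starting molecules.

The first value is a barrier that comes to 30.2 kcal/mol above the separated molecules, in free energy (harmonic, 1 atm) at ωB97M-V/def2-TZVP//B3LYP-D3(BJ)/def2-SVP in the gas phase. Treating the low modes differently brings a barrier that comes to 30.7 kcal/mol above the separated molecules, in free energy (low modes after Grimme, 1 atm) at ωB97M-V/def2-TZVP//B3LYP-D3(BJ)/def2-SVP in the gas phase. I switch the standard state and have a barrier that comes to 28.3 kcal/mol above the separated molecules, in free energy (harmonic, 1 M) at ωB97M-V/def2-TZVP//B3LYP-D3(BJ)/def2-SVP in the gas phase. The low-mode treatment at that standard state brings a barrier that comes to 28.8 kcal/mol above the separated molecules, in free energy (low modes after Grimme, 1 M) at ωB97M-V/def2-TZVP//B3LYP-D3(BJ)/def2-SVP in the gas phase.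

Where does the step lead? The path ends with a reaction energy that comes to -37.9 kcal/mol between the minima at the two ends of the path, in electronic energy at ωB97M-V/def2-TZVP//B3LYP-D3(BJ)/def2-SVP in the gas phase. The same two minima also show a reaction energy that comes to -33.9 kcal/mol between the minima at the two ends of the path, in electronic energy at B3LYP-D3(BJ)/def2-SVP in the gas phase. The separate molecules give a reaction energy that comes to -46.7 kcal/mol between the separate, relaxed molecules of the two sides, in electronic energy at ωB97M-V/def2-TZVP//B3LYP-D3(BJ)/def2-SVP in the gas phase. The blind forecast of -36.0 kcal/mol for the reaction energy in electronic energy between the separate, relaxed molecules of the two sides at ωB97M-V/def2-TZVP//B3LYP-D3(BJ)/def2-SVP in the gas phase came out 10.7 kcal/mol too high.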